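Look first at what sits around the reacting atoms. In `CC[C:9]#[N+:6][S-:5]` an ethyl group sits on C9, and N6 links C9 to S5. In `CC/[CH:8]=[CH:7]/C=O` an ethyl group sits on C8, and the aldehyde group sits on C7. These two partners give `CC[C:9]1=[N:6][S:5][C@@H:8](CC)[C@@H:7]1C=O`.

As drawn, from left to right, this step is a 1,3-dipolar cycloaddition of a nitrile sulfide to an alkene.

Which bonds must change? Two bonds form, C9-C7 and S5-C8, while C7-C8 drops to a single bond and C9-N6 drops to a double bond. The drawn product has a five-membered ring.

What would you expect from these structures? The forecaster reasoned that nitrile sulfides were reactive dipoles with a small orbital gap to an activated alkene. It expected the aldehyde group to lower the acceptor orbital of the alkene. The barrier should be lower than for an unactivated alkene. The forecaster reasoned that a carbon-carbon pi bond and one dipole pi bond would become two sigma bonds. It expected the charge separation of the dipole to vanish. It expected a downhill step, though a weak carbon-sulfur bond should make it less so than for oxygen dipoles.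

Now you need one convention: barriers are counted from the separated molecules; unless something else is named they are given in electronic energy, in the gas phase, at ωB97M-V/def2-TZVP//B3LYP-D3(BJ)/def2-SVP.

How high is the saddle point? The calculation gives a barrier in electronic energy above the separated molecules at ωB97M-V/def2-TZVP//B3LYP-D3(BJ)/def2-SVP in the gas phase that comes to 4.2 kcal/mol. The blind forecast of 12.0 kcal/mol for the barrier in electronic energy above the separated molecules at ωB97M-V/def2-TZVP//B3LYP-D3(BJ)/def2-SVP in the gas phase came out 7.8 kcal/mol too high.

Now walk through the kinds of energy. Add zero-point energy and you reach a barrier in electronic energy with zero-point energy above the separated molecules at ωB97M-V/def2-TZVP//B3LYP-D3(BJ)/def2-SVP in the gas phase that comes to 5.3 kcal/mol. Enthalpy brings a barrier in enthalpy above the separated molecules at ωB97M-V/def2-TZVP//B3LYP-D3(BJ)/def2-SVP in the gas phase that comes to 4.7 kcal/mol. And free energy? Here you meet a barrier in free energy (harmonic, 1 atm) above the separated molecules at ωB97M-V/def2-TZVP//B3LYP-D3(BJ)/def2-SVP in the gas phase that comes to 18.0 kcal/mol. Treat the low modes after Grimme and you have a barrier in free energy (low modes after Grimme, 1 atm) above the separated molecules at ωB97M-V/def2-TZVP//B3LYP-D3(BJ)/def2-SVP in the gas phase that comes to 18.8 kcal/mol.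

For dissolved species, the standard state is the fixed reference concentration at which each species is counted in a free energy. On that footing you find a barrier in free energy (harmonic, 1 M) above the separated molecules at ωB97M-V/def2-TZVP//B3LYP-D3(BJ)/def2-SVP in the gas phase that comes to 16.1 kcal/mol. Its counterpart with the Grimme treatment is a barrier in free energy (low modes after Grimme, 1 M) above the separated molecules at ωB97M-V/def2-TZVP//B3LYP-D3(BJ)/def2-SVP in the gas phase that comes to 16.9 kcal/mol.

Where else can you start the count? The two partners form a complex at the reactant end of the path, and from that minimum the calculation puts a barrier in electronic energy above the complex of the two partners at ωB97M-V/def2-TZVP//B3LYP-D3(BJ)/def2-SVP in the gas phase that comes to 13.1 kcal/mol. The same complex serves as zero for a barrier in free energy (harmonic, 1 atm) above the complex of the two partners at ωB97M-V/def2-TZVP//B3LYP-D3(BJ)/def2-SVP in the gas phase that comes to 15.5 kcal/mol.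

How far apart do the two zeros lie on the geometry method? Counted from the complex of the two partners the barrier in electronic energy at B3LYP-D3(BJ)/def2-SVP in the gas phase is 11.1 kcal/mol higher than counted from the separated molecules. Keep basis-set superposition in mind: with a double-zeta basis, partners that sit close use each other's basis functions, so the complex and the saddle point both come out a few kcal/mol too low relative to the separated molecules.

Where does the step lead? The step has a -46.1 kcal/mol reaction energy in electronic energy between the separate, relaxed molecules of the two sides at ωB97M-V/def2-TZVP//B3LYP-D3(BJ)/def2-SVP in the gas phase. The blind forecast of -42.0 kcal/mol for the reaction energy in electronic energy between the separate, relaxed molecules of the two sides at ωB97M-V/def2-TZVP//B3LYP-D3(BJ)/def2-SVP in the gas phase came out 4.1 kcal/mol too high. The path has a -36.7 kcal/mol reaction energy in electronic energy between the minima at the two ends of the path at ωB97M-V/def2-TZVP//B3LYP-D3(BJ)/def2-SVP in the gas phase. The same path has a -27.3 kcal/mol reaction energy in electronic energy between the minima at the two ends of the path at B3LYP-D3(BJ)/def2-SVP in the gas phase.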